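The ring in which the bonds change, at the saddle point of `CO[C:4]([CH:5]=[CH2:2])=[CH2:3].c1cncc(C[CH:8]=[O:1])c1>>CO[C:4]1=[CH:5][CH2:2][C@@H:8](Cc2cccnc2)[O:1][CH2:3]1`, holds six atoms: C2, C5, C4 and C3 from `C=CC(=C)OC`, C8 and O1 from `O=CCc1cccnc1`. The transition state is endo. The step drawn here, read from left to right, is a hetero-Diels-Alder reaction of a diene with a heterodienophile.

Which bonds change along that ring? C2-C8 forms and C3-O1 forms, and these are the two new bonds of `CO[C:4]1=[CH:5][CH2:2][C@@H:8](Cc2cccnc2)[O:1][CH2:3]1`. C2-C5 drops to a single bond, C4-C3 drops to a single bond, and C8-O1 drops to a single bond. C5-C4 rises to a double bond. The methoxy group stays on C4, and the pyridylmethyl group stays on C8. The drawn product is a six-membered ring that holds O1.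

Where do the structures of this step come from? The saddle point and the minima on both sides were optimised at B3LYP-D3(BJ)/def2-SVP in the gas phase, and every other level here is a single point on those geometries. Two things are open: what a change of level does to the barrier, and how high the barrier stands at each level. What follows is electronic energy at B3LYP-D3(BJ)/def2-SVP in the gas phase, with each barrier counted from the separated molecules, wherever nothing else is named.

What does each of the other two levels do to the barrier? Take B3LYP/6-31G(d) to begin with. With B3LYP-D3(BJ)/def2-SVP as the reference, B3LYP/6-31G(d)//B3LYP-D3(BJ)/def2-SVP gives a barrier, counted from the separated molecules, that is 11.8 kcal/mol higher, in electronic energy in the gas phase. Then comes M06-2X/def2-TZVP, with another functional and another basis set. With B3LYP-D3(BJ)/def2-SVP as the reference, M06-2X/def2-TZVP//B3LYP-D3(BJ)/def2-SVP gives a barrier, counted from the separated molecules, that is 8.8 kcal/mol higher, in electronic energy in the gas phase.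

How high, then, is the barrier at each of the three?  Level after level on the same structures (the saddle point and the minima on both sides, from B3LYP-D3(BJ)/def2-SVP), the barrier in electronic energy above the separated molecules in the gas phase reads 19.2 kcal/mol at B3LYP-D3(BJ)/def2-SVP, 31.0 kcal/mol at B3LYP/6-31G(d) and 28.0 kcal/mol at M06-2X/def2-TZVP.

What reaction energy belongs to the step at each level, in the same order? The step has a reaction energy of -28.2 kcal/mol between the separate, relaxed molecules of the two sides, in electronic energy at B3LYP-D3(BJ)/def2-SVP in the gas phase. Beside it stands a reaction energy of -21.9 kcal/mol between the separate, relaxed molecules of the two sides, in electronic energy at B3LYP/6-31G(d)//B3LYP-D3(BJ)/def2-SVP in the gas phase. The third value is a reaction energy of -28.5 kcal/mol between the separate, relaxed molecules of the two sides, in electronic energy at M06-2X/def2-TZVP//B3LYP-D3(BJ)/def2-SVP in the gas phase.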